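In `COC(=O)C[C:7](=O)[O:2]/[CH:8]=[N:6]/C>>COC(=O)C[C:7](=O)[N:6](C)[CH:8]=[O:2]`, the carbonyl carbon C7 bears a methylene group, whose other neighbour is the carbonyl carbon of a methyl ester, and O2 links C7 to C8. C8 carries one hydrogen and a double bond to N6, and N6 carries a methyl group. As drawn, from left to right, this step is a Mumm rearrangement. The molecule on the left is a malonic acid derivative: one carboxyl end is the methyl ester, and the other is joined through O2 to the imine carbon C8. The molecule on the right is an imide, in which N6 is bonded to three carbons: the methyl carbon, C7 and C8. The two sides contain the same atoms, with one molecule on each side. C7 and N6 are the two ends of the chain formed by C7, O2, C8 and N6. N6-C7 forms, and O2-C7 breaks. C8-O2 rises to a double bond, and C8-N6 drops to a single bond. On the product side, O2 is a terminal carbonyl oxygen and C8 is a formyl carbon, while C7 is the carbonyl carbon of an amide unit attached to the methylene group. Electronic energies in the gas phase are used throughout; one set of geometries, optimised at B3LYP-D3(BJ)/def2-SVP, serves both levels; each reaction energy is taken between the reactant and the product, each at its lowest located minimum. The reaction energy of this step is -20.3 kcal/mol at B3LYP-D3(BJ)/def2-SVP, -17.8 kcal/mol at B3LYP-D3(BJ)/def2-TZVP: the reaction energy shifts by +2.5 kcal/mol. Among the 147 steps counted for this class, shifts run from +1.2 kcal/mol to +2.8 kcal/mol in eight cases of ten, with a median of +2.1 kcal/mol; among those counted, this step lies inside that span. For a further step of this class, the estimate of the reaction energy at B3LYP-D3(BJ)/def2-TZVP is the value at B3LYP-D3(BJ)/def2-SVP plus 2.1 kcal/mol; the margin is 0.9 kcal/mol, that span's farthest reach from its median; what the margin covers is the shift's spread among the counted steps, not the error of either level. For this step the rule yields -20.3 kcal/mol plus 2.1 kcal/mol, that is -18.2 kcal/mol; the calculation at B3LYP-D3(BJ)/def2-TZVP has -17.8 kcal/mol; the difference, 0.4 kcal/mol, is inside the margin.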